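Start with the groups in `CC(C)(C(F)(F)F)[C:8]#[CH:6].C[S:4][OH:7]>>CC(C)(C(F)(F)F)/[CH:8]=[CH:6]/[S@:4](C)=[O:7]`. C8 of the triple bond carries a carbon bearing two methyl groups and a trifluoromethyl group, and C6 at the other end carries one hydrogen. In the other molecule, S4 carries a methyl group and O7, and O7 carries H7. As drawn, from left to right, this step is a syn addition of a sulfenic acid to an alkyne over five centres, giving the vinyl sulfoxide. Partner A is `[CH:6]#[C:8]C(C)(C)C(F)(F)F`, which bears C6 and C8, and partner B is `C[S:4][OH:7]`, which bears H7, S4 and O7.

Reading the two sides against each other, C6-S4 and C8-H7 are new bonds, O7-H7 breaks, S4-O7 rises to a double bond, and C8-C6 drops to a double bond. All of this happens in the same step. Does H7 leave O7 in one event and arrive at C8 in another, or do those two changes run as one? How far has each bond come at the saddle point? Which partner gives up electrons, what does bending each partner cost, and how high is the climb?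

The saddle point shows lengths of 1.50 Å for C8-H7 and 2.33 Å for C6-S4 and 1.13 Å for O7-H7 at the transition state. For comparison, the optimised structures have an O7-H7 distance of 0.98 Å at the reactant end of the path, a C8-H7 distance of 1.10 Å at the product end of the path and a C6-S4 distance of 1.81 Å. The path runs in one stage, and along the path O7-H7 and C8-H7 change together.

To follow the bonds by their strength, note that charges are IAO charges and bond orders are Wiberg bond orders in the IAO basis, at B3LYP-D3(BJ)/def2-SVP. C6-S4 stands at 48% of its change in bond order at the transition state. C8-H7 stands at 33% of its change in bond order, and O7-H7 stands at 34% of its change in bond order. The three forming and breaking bonds have made 38% of their change in bond order on average, and the transition state is early.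

Now the flow of electrons. Partner B has given up 0.20 e of charge at the transition state, and partner A has taken up 0.20 e of charge at the transition state.

For the energies, the level is PBE0-D3(BJ)/def2-TZVP//B3LYP-D3(BJ)/def2-SVP in the gas phase, the energies are given in enthalpy and a barrier is counted from the separated molecules, unless something else is named. What does it take to bend the two partners into this shape? In the calculation, the 18.7 kcal/mol of electronic energy to distort partner A, the 15.0 kcal/mol of electronic energy to distort partner B and the electronic interaction energy of -26.4 kcal/mol between them add up to the barrier of 7.3 kcal/mol in electronic energy above the separated molecules at B3LYP-D3(BJ)/def2-SVP in the gas phase.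

How high is the step once the enthalpy is counted? The calculation gives a barrier of 3.8 kcal/mol above the separated molecules, in enthalpy at PBE0-D3(BJ)/def2-TZVP//B3LYP-D3(BJ)/def2-SVP in the gas phase. And where does the step end? It closes with a -36.5 kcal/mol reaction energy between the separate, relaxed molecules of the two sides, in enthalpy at PBE0-D3(BJ)/def2-TZVP//B3LYP-D3(BJ)/def2-SVP in the gas phase. For steps of this kind the more reliable ωB97M-V/def2-TZVP puts the barrier about 8 kcal/mol higher than PBE0-D3(BJ)/def2-TZVP does. For steps of this kind ωB97M-V/def2-TZVP puts the reaction energy about 6 kcal/mol higher than PBE0-D3(BJ)/def2-TZVP does, which would make it about -30 kcal/mol in enthalpy for this step.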